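`N#Cc1ccc([N:5]=[N+:6]=[N-:8])cc1.C[CH:4]=[CH2:9]`

N5 of the azide `N#Cc1ccc([N:5]=[N+:6]=[N-:8])cc1` carries the aryl ring, and that ring has a cyano group para to N5. The alkene `[CH2:9]=[CH:4]C` has a methyl group on C4, and C9 is a bare methylene end. The step as drawn is `N#Cc1ccc([N:5]=[N+:6]=[N-:8])cc1.C[CH:4]=[CH2:9]>>C[C@H:4]1[N:5](c2ccc(C#N)cc2)[N:6]=[N:8][CH2:9]1`. The step drawn here, read from left to right, is a 1,3-dipolar cycloaddition of an azide to an alkene. N5-C4 and N8-C9 are the two new bonds. C4-C9 drops to a single bond, and N5-N6 drops to a single bond. The product is a five-membered ring with the aryl on N5 and the methyl on C4, which are neighbouring ring atoms.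

The forecaster reasoned that the cyano group would pull electron density out of the azide. The methyl on C4 should raise the donor orbital of the alkene a little, and both effects should ease the reaction modestly. Methyl and aryl would end up on neighbouring ring atoms, and that should bring a mild penalty. The forecaster thought that pairing C9 with N8 would offset some of that penalty. Over the whole step, one pi bond of the alkene and one of the azide should give way to two new sigma bonds, and that should release energy. The forecaster reasoned that losing the azide's cumulene stabilization and closing the ring would trim the gain. It thought the methyl would trim it slightly further.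

Now for numbers: unless the sentence names something else, read every energy as electronic energy at ωB97M-V/def2-TZVP on geometries from B3LYP-D3(BJ)/def2-SVP in the gas phase and every barrier as measured from the separated molecules. The calculation arrives at an 18.4 kcal/mol barrier at ωB97M-V/def2-TZVP//B3LYP-D3(BJ)/def2-SVP in the gas phase, in electronic energy, above the separated molecules. The blind forecast of 21.5 kcal/mol for the barrier in electronic energy above the separated molecules at ωB97M-V/def2-TZVP//B3LYP-D3(BJ)/def2-SVP in the gas phase was 3.1 kcal/mol too high.

That figure is only the starting point. The first correction is zero-point energy, which brings a 19.7 kcal/mol barrier at ωB97M-V/def2-TZVP//B3LYP-D3(BJ)/def2-SVP in the gas phase, in electronic energy with zero-point energy, above the separated molecules. The enthalpy of activation is the heat needed to reach the saddle point from the separated molecules, with zero-point and thermal energy counted in. The same saddle point carries a 19.0 kcal/mol barrier at ωB97M-V/def2-TZVP//B3LYP-D3(BJ)/def2-SVP in the gas phase, in enthalpy, above the separated molecules. Free energy brings a 31.7 kcal/mol barrier at ωB97M-V/def2-TZVP//B3LYP-D3(BJ)/def2-SVP in the gas phase, in free energy (harmonic, 1 atm), above the separated molecules. The choice of standard state gives a 29.9 kcal/mol barrier at ωB97M-V/def2-TZVP//B3LYP-D3(BJ)/def2-SVP in the gas phase, in free energy (harmonic, 1 M), above the separated molecules. The treatment of the low modes gives a 32.5 kcal/mol barrier at ωB97M-V/def2-TZVP//B3LYP-D3(BJ)/def2-SVP in the gas phase, in free energy (low modes after Grimme, 1 atm), above the separated molecules, and its counterpart is a 30.6 kcal/mol barrier at ωB97M-V/def2-TZVP//B3LYP-D3(BJ)/def2-SVP in the gas phase, in free energy (low modes after Grimme, 1 M), above the separated molecules.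

Next, keep the geometries and change the method. One set of structures, the saddle point and the minima on both sides as optimised at B3LYP-D3(BJ)/def2-SVP, gives a barrier in electronic energy above the separated molecules in the gas phase of 11.9 kcal/mol at B3LYP-D3(BJ)/def2-SVP, 9.8 kcal/mol at B3LYP-D3(BJ)/6-31G(d), 15.3 kcal/mol at B3LYP-D3(BJ)/def2-TZVP, 20.6 kcal/mol at M06-2X/def2-TZVP and 18.4 kcal/mol at ωB97M-V/def2-TZVP. Set against the geometry's own level, from B3LYP-D3(BJ)/def2-SVP to B3LYP-D3(BJ)/6-31G(d)//B3LYP-D3(BJ)/def2-SVP the barrier, counted from the separated molecules, falls by 2.1 kcal/mol; both barriers are in electronic energy in the gas phase. On the same comparison, from B3LYP-D3(BJ)/def2-SVP to B3LYP-D3(BJ)/def2-TZVP//B3LYP-D3(BJ)/def2-SVP the barrier, counted from the separated molecules, rises by 3.4 kcal/mol; both barriers are in electronic energy in the gas phase. Last of the three, from B3LYP-D3(BJ)/def2-SVP to M06-2X/def2-TZVP//B3LYP-D3(BJ)/def2-SVP the barrier, counted from the separated molecules, rises by 8.7 kcal/mol; both barriers are in electronic energy in the gas phase.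

Solvent comes in at the end. Going from the gas phase to a conductor-like polarizable continuum model of acetonitrile at B3LYP-D3(BJ)/def2-SVP, in electronic energy, moves the barrier, counted from the separated molecules, by 0.7 kcal/mol: the two values count as about the same. Going from the gas phase to the SMD (solvation model based on density) continuum model of acetonitrile at B3LYP-D3(BJ)/def2-SVP, in electronic energy, moves the barrier, counted from the separated molecules, by 0.6 kcal/mol: the two values count as about the same. Going from the gas phase to a conductor-like polarizable continuum model of toluene at B3LYP-D3(BJ)/def2-SVP, in electronic energy, moves the barrier, counted from the separated molecules, by 0.4 kcal/mol: the two values count as about the same. Going from the gas phase to the SMD (solvation model based on density) continuum model of toluene at B3LYP-D3(BJ)/def2-SVP, in electronic energy, moves the barrier, counted from the separated molecules, by 0.8 kcal/mol: the two values count as about the same.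

That leaves where the step leads. The triazoline product stands at a -32.2 kcal/mol reaction energy at ωB97M-V/def2-TZVP//B3LYP-D3(BJ)/def2-SVP in the gas phase, in electronic energy, between the separate, relaxed molecules of the two sides. The blind forecast of -28.0 kcal/mol for the reaction energy in electronic energy between the separate, relaxed molecules of the two sides at ωB97M-V/def2-TZVP//B3LYP-D3(BJ)/def2-SVP in the gas phase was 4.2 kcal/mol too high. The path itself shows a -27.6 kcal/mol reaction energy at ωB97M-V/def2-TZVP//B3LYP-D3(BJ)/def2-SVP in the gas phase, in electronic energy, between the minima at the two ends of the path. The geometry's own level shows a -23.9 kcal/mol reaction energy at B3LYP-D3(BJ)/def2-SVP in the gas phase, in electronic energy, between the minima at the two ends of the path.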